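`c1coc(C[CH:6]=[O+:9][BH3-:5])c1`

The bonds H5-C6 and B5-H5, the one to be made and the other to be broken, are read off the labelled reaction `c1coc(C[CH:6]=[O+:9][BH3-:5])c1>>c1coc(C[CH2:6][O:9][BH2:5])c1`. The step drawn here, read from left to right, is a hydride shift from boron to carbon in the Lewis adduct of a borane and a carbonyl compound. The reactant is the adduct of borane with an aldehyde that carries a furan ring on its carbon chain. O9 is the carbonyl oxygen: it is bonded to C6 by a double bond and to B5 by a single bond, and the drawn structure places a formal positive charge on O9 and a formal negative charge on B5. B5 carries three hydrogens, H5 among them, and has O9 as its fourth neighbour. C6 is the carbonyl carbon, and besides the double bond to O9 it bears one hydrogen of its own and a methylene group. The furan ring has five atoms, four carbons and one oxygen, and the methylene group is attached to the ring carbon next to the ring oxygen. That ring and its methylene group carry no reacting label and are drawn alike on both sides of the arrow. H5 is the atom that moves. B5 and C6 are both bonded to O9, so H5 passes between two atoms that flank O9 and stays within the same molecule. In the product, H5-C6 is a new bond, and C6 bears two hydrogens, the neighbouring methylene group and O9. C6-O9 drops to a single bond. B5-H5 is lost, and B5 keeps two hydrogens and O9 as its three neighbours. B5-O9 is drawn as a single bond on both sides. So C6 goes from three neighbours to four and B5 from four to three, and no other atom changes its neighbours. The product is an alkoxyborane with no formal charge on any atom: O9 stands between B5 and C6, and a chain of two carbons, C6 and the methylene carbon, joins it to the furan ring. Counted from the minimum at the reactant end of the path, the energies are electronic, at B3LYP-D3(BJ)/def2-SVP in the gas phase; how far a bond has come is measured by the share made of its change in Wiberg bond order from end to end of the path. This step's barrier is 15.2 kcal/mol and its reaction energy -39.2 kcal/mol. The saddle point has H5-C6 at 2.12 Å (bond order 0.05) and B5-H5 at 1.24 Å (bond order 0.89). 5%: so far, on the mean, the two forming and breaking bonds have come at the saddle point; over 180 steps of the class, computed alike, the median is 11%, and the middle eight tenths run from 4% to 14%: this step lies at the lower edge of that span, within a point of its end. Of these steps the half with a reaction energy of -37.6 kcal/mol or under has its saddle points at a median of 12%, the other half at 9%: 3 points apart, the more downhill half the further along, but step by step the tie is weak (a correlation of -0.23 between reaction energy and progress; short of -0.50): in this class the two halves do not part clearly; this step is of the more downhill half. Three classes, computed alike and ordered by their median reaction energies, each with that median and, behind it, the median of how far the bonds have come at its saddle points: this step's own class, 180 steps: -37.6 kcal/mol, 11%; 96 steps of the kind a [2,3]-sigmatropic rearrangement of an allylic sulfoxide or selenoxide (the Mislow-Evans type): -10.2 kcal/mol, 45%; 60 steps of the kind a four-centre elimination of a hydrogen halide: +14.1 kcal/mol, 50%. Within 7 points of the median of this step's class: there lie eight of ten or more of its steps, and so much a next step of the class has to allow for. At the more reliable ωB97M-V/def2-TZVP the median reaction energy for the [2,3]-sigmatropic rearrangement of an allylic sulfoxide or selenoxide would be about -1 kcal/mol in place of -10.2 kcal/mol. By experiment, the equilibrium between an allylic sulfoxide and its sulfenate usually lies on the side of the sulfoxide.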